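Notes to self, hetero case. Read the structures first. In `c1csc(/[CH:8]=[CH:5]/[CH:6]=[CH2:9])c1` the thienyl group sits on C8, at one end of the chain C8, C5, C6, C9, and C9 is a bare methylene end. In `COC(=O)C[CH:7]=[O:3]` the aldehyde carbon C7 carries a methylene that leads on to the ester group, and O3 is the aldehyde oxygen. The whole step as drawn: `c1csc(/[CH:8]=[CH:5]/[CH:6]=[CH2:9])c1.COC(=O)C[CH:7]=[O:3]>>COC(=O)C[C@@H:7]1[CH2:9][CH:6]=[CH:5][C@H:8](c2cccs2)[O:3]1`.

The step drawn here, read from left to right, is a hetero-Diels-Alder reaction of a diene with a heterodienophile.

From the drawing, C9-C7 forms and C8-O3 forms. C6-C5 rises to a double bond. C9-C6 drops to a single bond, C5-C8 drops to a single bond, and C7-O3 drops to a single bond. The product has a six-membered ring containing O3.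

How hard should that be? The forecaster reasoned that an aldehyde would add to a diene with more difficulty than an all-carbon partner because its carbonyl pi bond would be strong and polarized. The forecaster thought that the thienyl group and the ester group would lower that cost somewhat. The forecaster reasoned that two pi bonds would become two sigma bonds, one of them a strong carbon-oxygen bond. The forecaster argued that the conjugation between diene and thiophene ring would be lost in the product. A clearly downhill step was expected.

Now the energies. Here the level is ωB97M-V/def2-TZVP//B3LYP-D3(BJ)/def2-SVP in the gas phase, energies are told in electronic energy and a barrier is measured from the separated molecules, save where something else is named.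

The calculation starts the ladder with a 21.5 kcal/mol barrier at ωB97M-V/def2-TZVP//B3LYP-D3(BJ)/def2-SVP in the gas phase, in electronic energy, above the separated molecules. The blind forecast of 24.0 kcal/mol for the barrier in electronic energy above the separated molecules at ωB97M-V/def2-TZVP//B3LYP-D3(BJ)/def2-SVP in the gas phase came out 2.5 kcal/mol too high.

Same saddle point, next rung: a 24.0 kcal/mol barrier at ωB97M-V/def2-TZVP//B3LYP-D3(BJ)/def2-SVP in the gas phase, in electronic energy with zero-point energy, above the separated molecules comes first. The following rung is a 22.9 kcal/mol barrier at ωB97M-V/def2-TZVP//B3LYP-D3(BJ)/def2-SVP in the gas phase, in enthalpy, above the separated molecules.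

The free energy of activation is the gap in free energy between the saddle point and the starting state, the quantity that enters the rate.

Its first version here is a 38.5 kcal/mol barrier at ωB97M-V/def2-TZVP//B3LYP-D3(BJ)/def2-SVP in the gas phase, in free energy (harmonic, 1 atm), above the separated molecules. Swapping the treatment of low modes brings a 39.2 kcal/mol barrier at ωB97M-V/def2-TZVP//B3LYP-D3(BJ)/def2-SVP in the gas phase, in free energy (low modes after Grimme, 1 atm), above the separated molecules. The standard state is the remaining switch, with a 36.6 kcal/mol barrier at ωB97M-V/def2-TZVP//B3LYP-D3(BJ)/def2-SVP in the gas phase, in free energy (harmonic, 1 M), above the separated molecules and a 37.3 kcal/mol barrier at ωB97M-V/def2-TZVP//B3LYP-D3(BJ)/def2-SVP in the gas phase, in free energy (low modes after Grimme, 1 M), above the separated molecules.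

All of that counts from the separated molecules. The complex is the other zero, and from it the calculation puts a 25.4 kcal/mol barrier at ωB97M-V/def2-TZVP//B3LYP-D3(BJ)/def2-SVP in the gas phase, in electronic energy, above the complex of the two partners. The free-energy counterpart on that zero is a 29.4 kcal/mol barrier at ωB97M-V/def2-TZVP//B3LYP-D3(BJ)/def2-SVP in the gas phase, in free energy (harmonic, 1 M), above the complex of the two partners.

Where does the step lead? The path has a reaction energy of -21.8 kcal/mol at ωB97M-V/def2-TZVP//B3LYP-D3(BJ)/def2-SVP in the gas phase, in electronic energy, between the minima at the two ends of the path. The geometry method alone has a reaction energy of -16.4 kcal/mol at B3LYP-D3(BJ)/def2-SVP in the gas phase, in electronic energy, between the minima at the two ends of the path. The two sides have a reaction energy of -25.6 kcal/mol at ωB97M-V/def2-TZVP//B3LYP-D3(BJ)/def2-SVP in the gas phase, in electronic energy, between the separate, relaxed molecules of the two sides. The blind forecast of -18.0 kcal/mol for the reaction energy in electronic energy between the separate, relaxed molecules of the two sides at ωB97M-V/def2-TZVP//B3LYP-D3(BJ)/def2-SVP in the gas phase came out 7.6 kcal/mol too high.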